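I read the drawing: `Clc1[c:3]c(N(C(=O)c2cc(C)on2)C[CH:6]=[CH2:4])c(cc1)O>>n1oc(cc1C(N1C[C@@H:6]([CH2:4])[c:3]2c1c(ccc2Cl)O)=O)C`. C3 is a ring carbon with an unpaired electron. A chlorine sits on one neighbour of C3. The amide nitrogen sits on the other neighbour. That nitrogen carries the allyl group, with C6 as its inner alkene carbon and C4 as its terminal carbon. The change drawn is an attack of an aryl radical on an allyl group that makes a five-membered ring. So C6-C3 forms. C4-C6 turns into a single bond. In the product the unpaired electron sits on C4.

What should this cost? The forecaster reasoned that this radical would add to the alkene with very little intrinsic resistance. It expected the chlorine next to C3 to help a little. The forecaster thought that closing the tether would add some cost. It judged that freezing the allyl rotors would add a little more. The forecaster expected an early transition state with a long new bond. It reasoned that the tether would shorten that bond somewhat.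

Now I check the geometry. In the reactant I find C4-C6 measuring 1.32 Å at the reactant end of the path. At the transition state I find C6-C3 measuring 2.39 Å at the transition state and C4-C6 measuring 1.34 Å at the saddle point. The guess of 2.32 Å for C6-C3 came out 0.07 Å too short. In the product I find a C6-C3 distance of 1.52 Å at the path's product end and C4-C6 measuring 1.49 Å in the path's last minimum.

Next I need the energy. Counting starts at the minimum on the reactant side, with gas-phase free energy (1 atm, 298 K, Grimme's treatment of low modes). OrbMol v2 (a neural network potential) yielded the coordinates and energies. I commit to what the calculation gives for this step: a 3.0 kcal/mol barrier. The blind guess of 6.5 kcal/mol for the barrier turned out 3.5 kcal/mol too high. One question remains: where does the step land? The computation returns a reaction energy that comes to -37.3 kcal/mol from start to end of the path. The path started from a single starting conformer. The potential imitates ωB97M-V in def2-TZVPD.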